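At the reactant end of the path nothing has changed yet: the amine borane `COC[NH2+:3][BH3-:5]` and the ketone `C[C:7](c1ncco1)=[O:1]` are both intact. The whole step is drawn as `COC[NH2+:3][BH3-:5].C[C:7](c1ncco1)=[O:1]>>COC[NH:3][BH2:5].C[C@H:7](c1ncco1)[OH:1]`. The step drawn here, read from left to right, is a transfer of two hydrogens from an amine borane to a carbonyl group.

Start with what the drawing tells us. In the amine borane, N3 and B5 are bonded to each other, with a formal positive charge on N3 and a formal negative charge on B5. N3 also carries a methoxymethyl group and two hydrogens, one of them H3. B5 carries three hydrogens, one of them H5. In the ketone, C7 is the carbonyl carbon, double-bonded to O1. It also holds a methyl group and a five-membered ring with one nitrogen and one oxygen, joined through the ring carbon that sits between those two atoms.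

Now compare the two sides of the drawing. H3 goes from N3 to O1, and H5 goes from B5 to C7. Two bonds form, H3-O1 and H5-C7. Two bonds break, H3-N3 and B5-H5. C7-O1 drops to a single bond, so the ketone becomes an alcohol. On the other side, the formal charges on N3 and B5 are gone. C7 now holds four different groups, and the drawing gives it one fixed handedness.

What I want from the calculation is the height of the climb and where the top of it lies. Two conventions go with everything below. The setting, unless another is named: electronic energy, B3LYP-D3(BJ)/def2-SVP, the gas phase, with a barrier measured from the complex of the two partners. By bond order is meant the Wiberg bond order in the IAO basis, by charge the IAO charge.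

Keep an eye on H3 and H5, the two hydrogens that travel: at 26% of the stretch of the path in which the bonds change, the electronic energy at B3LYP-D3(BJ)/def2-SVP in the gas phase is 12.2 kcal/mol above the complex of the two partners, with H3-O1 at 1.51 Å (bond order 0.16), H5-C7 at 1.67 Å (0.18), H3-N3 at 1.06 Å (0.72), B5-H5 at 1.26 Å (0.75).

How high is the climb? The calculation finds a 15.5 kcal/mol barrier above the complex of the two partners, in electronic energy at B3LYP-D3(BJ)/def2-SVP in the gas phase. On the same geometry, a second level gives an 18.8 kcal/mol barrier above the complex of the two partners, in electronic energy at ωB97M-V/def2-TZVP//B3LYP-D3(BJ)/def2-SVP in the gas phase.

Where does the transition state lie? The four forming and breaking bonds have made 42% of their change in bond order at the transition state, on average: by that measure (under 40% early, over 60% late) it is central; where it lies on the way, in per cent of the stretch, is another measure. 38% of the stretch of the path in which the bonds change lies before the transition state. The path has a single stage.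

Now the same two hydrogens again, seen from O1 and C7: at 98% of the stretch of the path in which the bonds change, the electronic energy at B3LYP-D3(BJ)/def2-SVP in the gas phase is 4.3 kcal/mol below the complex of the two partners, with H3-O1 at 0.97 Å (bond order 0.82), H5-C7 at 1.11 Å (0.86), H3-N3 at 2.06 Å (0.05), B5-H5 at 1.98 Å (0.06).

The path goes on beyond the point at 98% of that stretch: the energy there is still 6.2 kcal/mol above the minimum at the product end of the path. The step comes out with a -10.5 kcal/mol reaction energy between the minima at the two ends of the path, in electronic energy at B3LYP-D3(BJ)/def2-SVP in the gas phase.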